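Which bonds have to be made, and which have to be broken? Start from the step as drawn: `C[C@@H:9]1[CH:2]=[C:8](Br)[CH2:3][N:4]=[N:6]1>>C/[CH:9]=[CH:2]\[C:8](Br)=[CH2:3].[N:4]#[N:6]`. The step drawn here, read from left to right, is a retro-Diels-Alder loss of dinitrogen from a 3,6-dihydropyridazine to a diene.

Take the breaking. C9-N6 breaks, and C3-N4 breaks. You can see what those two bonds do in the reactant: they are the two links between the nitrogen pair and the carbon framework, and with both gone you have two separate molecules. Now the making. Does any bond appear between two atoms that stood unbonded in the reactant? None does. Every other change happens in the order of a bond already drawn.

Look at the reactant, then. It is a ring of six atoms: C9, C2, C8, C3, N4 and N6 in that sequence, closed by the bond from N6 to C9. The ring holds two double bonds, C2-C8 and N4-N6. What stands on each atom? C9 carries the methyl group and one hydrogen, and it is the one stereocentre of the molecule. C2 carries one hydrogen, C8 carries the bromine, and C3 is a methylene. N4 and N6 carry nothing beyond their ring bonds.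

What do you get on the right-hand side? N4-N6 rises to a triple bond, and that pair of atoms is now dinitrogen. C9-C2 rises to a double bond and C8-C3 rises to a double bond, while C2-C8 drops to a single bond. The ring is gone, and the carbon product is an open chain with a double bond at each end of its four reacting carbons: C3 is a terminal methylene, C8 bears the bromine, and C9 bears the methyl group and one hydrogen and is no longer a stereocentre. The double bond C9-C2 is drawn cis, with the methyl group and C8 on the same side.

B3LYP-D3(BJ)/def2-SVP for energies, geometries and harmonic frequencies alike, an ideal gas at 298.15 K and 1 atm; in this class one molecule passes through the saddle point, and barriers count from the reactant at its lowest located minimum. Added here are the changes in zero-point energy and thermal enthalpy and the entropy term, which is minus the temperature times the change in entropy. The barrier goes from 12.8 kcal/mol in electronic energy to 10.8 kcal/mol in free energy: by -2.0 kcal/mol. One molecule keeps its translation and nearly all its rotation: the entropy term alone comes to -0.1 kcal/mol. Four in five of 337 counted reactions of the class show a correction from -2.3 kcal/mol to -1.3 kcal/mol, median -1.9 kcal/mol; here it lies inside that range. For a further reaction of the class: its electronic barrier less 1.9 kcal/mol, margin 0.6 kcal/mol: enough in at least four of five counted reactions. 12.8 kcal/mol less 1.9 kcal/mol leaves 10.9 kcal/mol; computed: 10.8 kcal/mol; the gap, 0.1 kcal/mol, lies inside the margin.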